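The forecaster thought first of a shift of a saturated alkyl carbon across three atoms. It reasoned that the migrating carbon would have to sit between two centres in a tight arrangement of four atoms. The forecaster argued that a plain methylene could not spread out the partial charges that would build up on it.

What do the drawn structures say? The reactant is `C/[C:2](=[N:7]\N)[C:5](=O)[CH2:8]C` and the product is `C[C:2]([N:7](N)[CH2:8]C)=[C:5]=O`. C8 is the methylene carbon of the ethyl group. In the reactant it is bonded to the carbonyl carbon C5; in the product it is bonded to the nitrogen N7. C8-C5 breaks and C8-N7 forms. C5-C2 rises to a double bond, and C2-N7 drops to a single bond. The reacting atoms C8, C5, C2 and N7 make up a ring of four atoms at the transition state.

How high did the forecaster put the barrier? It reasoned that a migration of this kind with retention at the migrating carbon should be orbitally disfavoured. The forecaster judged that the amino group on N7 and the methyl group on C2 would give only slight help. It concluded that the climb should be that of a forced alkyl shift.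

Where did the forecaster put the transition state? The forecaster assumed that the product would lie above the reactant in energy, so that the transition state should look like the product. It expected C8-C5 to be stretched beyond bonding distance, and it expected C8-N7 to be the closer contact of the two.

What does the geometry of the saddle point look like? The calculation gives C8-N7 at 2.14 Å and C8-C5 at 2.24 Å at the transition state.

How far has each bond changed there? A word on terms: by bond order is meant the Wiberg bond order in the IAO basis, by charge the IAO charge, at B3LYP-D3(BJ)/def2-SVP on the data set's geometries. The calculation gives a C8-N7 bond order of 0.43 at the transition state and a C8-C5 bond order of 0.30. On the share of each change: C8-N7 has made 43% of its change in bond order, and C8-C5 has made 69% of its change in bond order. On the two compared: at the transition state, C8-C5 is further along than C8-N7. On their average: the two forming and breaking bonds have made 56% of their change in bond order on average at the transition state. The two bonds of the backbone show a C5-C2 bond order of 1.47 and a C2-N7 bond order of 1.18.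

Where does the charge sit? The calculation puts -0.29 e on C8, 0.33 e on C5 and -0.10 e on N7.

How high is the saddle point? On conventions: the level is B3LYP-D3/TZVP in the gas phase and the energies are given in electronic energy, unless something else is named; a barrier is counted from the reactant as the data set optimised it on its own. Bond orders and charges are ours, at B3LYP-D3(BJ)/def2-SVP on the geometries of the RGD1 data set; the energies are that set's own, at B3LYP-D3/TZVP; the set assigned the saddle point to this reaction with a trained classifier, and it reports no path followed from it at a DFT level. The calculation gives a barrier in electronic energy at B3LYP-D3/TZVP in the gas phase (above the reactant as the data set optimised it on its own) that comes to 88.2 kcal/mol. For the two sides it gives a reaction energy of 33.5 kcal/mol in electronic energy at B3LYP-D3/TZVP in the gas phase (between the molecules of the two sides, each as the data set optimised it on its own). For the way back it gives a 54.7 kcal/mol reverse barrier in electronic energy at B3LYP-D3/TZVP in the gas phase (above the product as the data set optimised it on its own).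

What became of the forecast, item by item? On the forming bond: the blind forecast of 2.05 Å for C8-N7 at the transition state was 0.09 Å too short, which counts as a hit. On the breaking bond: the forecast of 2.15 Å for C8-C5 was 0.09 Å too short, which counts as a hit. On the position of the saddle point: the blind forecast that the transition state would be late does not hold: this is a central transition state. On the barrier: the blind forecast of 65.0 kcal/mol for the barrier in electronic energy at B3LYP-D3/TZVP in the gas phase (above the reactant as the data set optimised it on its own) was 23.2 kcal/mol too low.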